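`COC(OC)/[CH:8]=[CH:6]\[O:1][CH2:4][CH:9]=[CH2:7]`

At the saddle point the reacting atoms O1, C6, C8, C7, C9 and C4 form a ring of six atoms, and its shape is a chair. The reactant `COC(OC)/[CH:8]=[CH:6]\[O:1][CH2:4][CH:9]=[CH2:7]` holds these atoms as an open chain. O1 links the vinyl carbon C6 to the allylic methylene C4. C6 is doubly bonded to C8, which carries the dimethyl acetal carbon. C4 is joined to C9, and C9 is doubly bonded to the terminal methylene C7. The two chain ends, C8 and C7, are the atoms that have to meet. In the product `COC(OC)[C@@H:8]([CH2:7][CH:9]=[CH2:4])[CH:6]=[O:1]` C8 has become a stereocentre that bears the acetal carbon, the aldehyde carbon C6 and the new allyl chain.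

Read off the drawn structures, one bond forms and one bond breaks. C8-C7 forms, and O1-C4 breaks. The four remaining ring bonds exchange their orders. C6-O1 rises to a double bond and so gives the aldehyde, while C8-C6 drops to a single bond. C4-C9 rises to a double bond, which places the new terminal alkene at C4, while C9-C7 drops to a single bond. The whole change is `COC(OC)/[CH:8]=[CH:6]\[O:1][CH2:4][CH:9]=[CH2:7]>>COC(OC)[C@@H:8]([CH2:7][CH:9]=[CH2:4])[CH:6]=[O:1]`.

How high is the barrier of this step, and how does the number depend on the level chosen for the energy? The convention comes before any value: the level is B3LYP-D3(BJ)/def2-SVP in the gas phase and the energies are given in electronic energy, unless something else is named; a barrier is counted from the reactant at its lowest located minimum. The saddle point and the minima on both sides were optimised at that level, and every other level enters as a single point on those geometries. The geometry's own level yields a barrier in electronic energy above the reactant at its lowest located minimum at B3LYP-D3(BJ)/def2-SVP in the gas phase that comes to 24.7 kcal/mol. For the balance between the two sides it gives a reaction energy in electronic energy between the separate, relaxed molecules of the two sides at B3LYP-D3(BJ)/def2-SVP in the gas phase that comes to -19.0 kcal/mol.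

What do the other levels make of the same saddle point? With the basis set of the geometry kept, the calculation finds a barrier in electronic energy above the reactant at its lowest located minimum at PBE0-D3(BJ)/def2-SVP//B3LYP-D3(BJ)/def2-SVP in the gas phase that comes to 27.4 kcal/mol. As for the shift, set against B3LYP-D3(BJ)/def2-SVP, PBE0-D3(BJ)/def2-SVP//B3LYP-D3(BJ)/def2-SVP raises the barrier, counted from the reactant at its lowest located minimum, by 2.7 kcal/mol, both in electronic energy in the gas phase. Next comes a barrier in electronic energy above the reactant at its lowest located minimum at M06-2X/6-311+G(d,p)//B3LYP-D3(BJ)/def2-SVP in the gas phase that comes to 30.1 kcal/mol. Here set against B3LYP-D3(BJ)/def2-SVP, M06-2X/6-311+G(d,p)//B3LYP-D3(BJ)/def2-SVP raises the barrier, counted from the reactant at its lowest located minimum, by 5.4 kcal/mol, both in electronic energy in the gas phase. The same basis set with another functional leads to a barrier in electronic energy above the reactant at its lowest located minimum at ωB97X-D/6-311+G(d,p)//B3LYP-D3(BJ)/def2-SVP in the gas phase that comes to 30.1 kcal/mol. In this case set against B3LYP-D3(BJ)/def2-SVP, ωB97X-D/6-311+G(d,p)//B3LYP-D3(BJ)/def2-SVP raises the barrier, counted from the reactant at its lowest located minimum, by 5.5 kcal/mol, both in electronic energy in the gas phase. The last level in the series produces a barrier in electronic energy above the reactant at its lowest located minimum at ωB97X-D/def2-TZVP//B3LYP-D3(BJ)/def2-SVP in the gas phase that comes to 31.2 kcal/mol. Set against B3LYP-D3(BJ)/def2-SVP, ωB97X-D/def2-TZVP//B3LYP-D3(BJ)/def2-SVP raises the barrier, counted from the reactant at its lowest located minimum, by 6.5 kcal/mol, both in electronic energy in the gas phase.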